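Both reactions start from `CC(C)/[CH:7]=[S+:6]/[O-:3]`, in which C7 carries an isopropyl group and a hydrogen and is bonded to S6, and S6 in turn carries O3. The partner is a terminal alkyne: `[CH:8]#[C:9]C(C)(C)C` in the tert-butyl member and `[CH:8]#[C:9]c1cccc([N+](=O)[O-])c1` in the 3-nitrophenyl member. C8 is the alkyne end that bears hydrogen, and C9 bears the group that varies. That group therefore sits directly on an atom that gains a bond; in the 3-nitrophenyl group the nitro group stands further off, on the ring. Two bonds form, C7-C9 and O3-C8, and the ring of the product closes through C7, S6, O3, C8 and C9.

From the structures, the forecaster reasoned that the carbon end of `CC(C)/[CH:7]=[S+:6]/[O-:3]` would be best matched by an electron-poor triple bond. It expected the 3-nitrophenyl group to pull electron density out of the triple bond and to lower the empty orbital of the alkyne. It reasoned that the aryl ring would also conjugate with the partial charge developing at C9 as C7-C9 forms. The forecaster thought that the tert-butyl group would act as a donor and raise the orbitals of the alkyne. It thought that this group would offer no such conjugation at C9. The three methyl groups of the tert-butyl group should also stand close to the isopropyl group arriving on C7 and add to the barrier. The forecaster concluded that the 3-nitrophenyl member would have the lower barrier and guessed a size for the gap.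

What follows is electronic energy at ωB97M-V/def2-TZVP on geometries from B3LYP-D3(BJ)/def2-SVP in the gas phase wherever nothing else is named, with each barrier counted from the separated molecules. The blind forecast that the 3-nitrophenyl member would have the lower barrier holds: the barrier in electronic energy above the separated molecules at ωB97M-V/def2-TZVP//B3LYP-D3(BJ)/def2-SVP in the gas phase for the 3-nitrophenyl member, 20.6 kcal/mol, is lower than that for the tert-butyl member, 25.9 kcal/mol. As to the size of the gap, the blind forecast of 4.0 kcal/mol for the gap by which the 3-nitrophenyl member would lie below the other, both barriers taken in electronic energy above the separated molecules at ωB97M-V/def2-TZVP//B3LYP-D3(BJ)/def2-SVP in the gas phase, came out 1.3 kcal/mol too small, which counts as a hit. In the calculation, with the tert-butyl group exchanged for the 3-nitrophenyl group on C9, the barrier in electronic energy above the separated molecules at ωB97M-V/def2-TZVP//B3LYP-D3(BJ)/def2-SVP in the gas phase of the 3-nitrophenyl member lies 5.3 kcal/mol below that of the tert-butyl member.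

The two transition states can now be read bond by bond. The charges are IAO charges and the bond orders are of Wiberg's kind, in the IAO basis, at B3LYP-D3(BJ)/def2-SVP. The bond to ask about next is C7-C9, the one that forms at the atom bearing the varied group. C7-C9 stands at 31% of its change in bond order at the transition state of the tert-butyl member, and C7-C9 stands at 26% of its change in bond order at the transition state of the 3-nitrophenyl member. The other forming bond is O3-C8. At the transition state of the tert-butyl member, O3-C8 and C7-C9 are about equally far along. Set side by side, the two members are about the same in the share of its change in bond order that O3-C8 has made and the charge on C9, all at the transition state. The transition state is early in both members. At the oxygen end of the forming ring, the charge on O3 at the transition state of the tert-butyl member, -0.68 e, is more negative than that at the transition state of the 3-nitrophenyl member, -0.65 e.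

Both members end in the ring, `CC(C)[C@H]1SOC=C1C(C)(C)C` and `CC(C)[C@@H]1SOC=C1c1cccc([N+](=O)[O-])c1`, and in the calculation the reaction energy in electronic energy between the separate, relaxed molecules of the two sides at ωB97M-V/def2-TZVP//B3LYP-D3(BJ)/def2-SVP in the gas phase for the 3-nitrophenyl member, -53.4 kcal/mol, is lower than that for the tert-butyl member, -49.6 kcal/mol.

Now the alkyne end that bonds to O3. The charge on C8 at the transition state of the tert-butyl member, -0.13 e, is more negative than that at the transition state of the 3-nitrophenyl member, -0.09 e. Does the charge on C8 at the transition state go along with the barrier here?

In this pair the lower barrier in electronic energy above the separated molecules at ωB97M-V/def2-TZVP//B3LYP-D3(BJ)/def2-SVP in the gas phase goes with the less negative charge on C8 at the transition state.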